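How high is the barrier of this step, and what margin do I keep when I estimate a further step of its kind?

Start with the drawing: `CC(C)O/[C:2](=[CH:8]/[CH:5]=[N:4]/C)[CH3:1]>>CC(C)O[C:2](/[CH:8]=[CH:5]\[NH:4]C)=[CH2:1]`. C1 is a methyl carbon carrying H1, and it is bonded to C2. C2 also bears the oxygen of an isopropoxy group and is joined by a double bond to C8. C8 and C5 each carry one hydrogen and are linked by a single bond. C5 is joined by a double bond to N4, which bears a methyl group.

The step drawn here, read from left to right, is a [1,5] sigmatropic shift of hydrogen from a methyl group, cis to the imine carbon and facing the lone pair of nitrogen, to the nitrogen of a 1-azadiene, giving a dienamine.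

Two bonds to hydrogen change as drawn: H1-C1 breaks and H1-N4 forms. Along the chain between C1 and N4, the drawn double and single bonds trade places: C1-C2 rises to a double bond, C2-C8 drops to a single bond, C8-C5 rises to a double bond and C5-N4 drops to a single bond. The product is a dienamine in which C1 is a methylene end on C2 and N4 carries the former H1 as well as its methyl group.

Measured from the reactant at its lowest located minimum, the two barriers share one level, B3LYP-D3(BJ)/def2-SVP, which also gave geometries and harmonic frequencies; the gas counts as ideal, 1 atm, 298.15 K; in this class one molecule passes through the saddle point. A free energy of activation holds more than the electronic barrier: the changes in zero-point energy and thermal enthalpy, and the entropy change times minus the temperature. This step's barrier: 24.9 kcal/mol in electronic energy, 22.9 kcal/mol in free energy; the correction is -2.0 kcal/mol. The median of the corrections over 193 counted steps of this class is -1.8 kcal/mol; between -2.2 kcal/mol and -1.2 kcal/mol lie four of five; the step told here lies inside that range. A margin of 0.6 kcal/mol around the electronic barrier less 1.8 kcal/mol took in at least four in five of these steps: keep it for a further step. Applied here the rule yields 23.1 kcal/mol, the calculation 22.9 kcal/mol; that leaves 0.2 kcal/mol, which is inside the margin.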